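Let us begin at the reactant end of the path, before any bond has started to change. Write the step down with its reacting atoms labelled: `CC(=O)O[C@@H]1C[C@@:1]2(C)[N:7]=[CH:5][C@@H:6]1[N:2]=[N:3]2>>CC(=O)O[C@@H]1C[C:1](C)=[N:7][CH:5]=[CH:6]1.[N:2]#[N:3]`. The step drawn here, read from left to right, is a retro-Diels-Alder loss of dinitrogen from the bicyclic adduct of an azine and an alkene.

What do you have on the left? One molecule, `CC(=O)O[C@@H]1C[C@@:1]2(C)[N:7]=[CH:5][C@@H:6]1[N:2]=[N:3]2`, and it is a bicycle with two bridgehead carbons, C1 and C6. Three bridges of two atoms each run between those carbons. Take them one at a time. The first bridge is a pair of nitrogens joined by a double bond: N3 is attached to C1, and N2 is attached to C6. The second bridge is a carbon-nitrogen double bond: N7 is attached to C1, and C5 is attached to C6. The third bridge has no labels, because none of its atoms is a reacting atom: a methylene group stands next to C1, and a ring carbon bearing an acetate ester, joined through its oxygen, stands next to C6.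

What do the reacting atoms carry beyond the ring bonds? C1 carries a methyl group. C6 carries one hydrogen, and so does C5. N2, N3 and N7 carry no substituent at all.

Now, which bonds have to go? Two bonds break, C1-N3 and N2-C6. Those are the two bonds that tie N2 and N3 to the bridgeheads. Once both are broken, the nitrogen pair leaves as dinitrogen, `[N:2]#[N:3]`, and N3-N2 rises to a triple bond.

And what is left behind? You get `CC(=O)O[C@H]1[CH:6]=[CH:5][N:7]=[C:1](C)C1`, a single ring of six atoms: C1, N7, C5, C6, the carbon with the ester group, and the methylene group. Follow the remaining bonds around that ring. C1-N7 rises to a double bond, C5-N7 drops to a single bond, and C6-C5 rises to a double bond. The methyl group stays on C1. The ester group stays on its carbon, and the methylene group stays between that carbon and C1. Of the three ring carbons drawn with a set configuration on the left, the ester-bearing carbon is the one that still has a set configuration on the right.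

Counted from the minimum at the reactant end of the path, the energies are electronic, at B3LYP-D3(BJ)/def2-SVP in the gas phase; how far a bond has come is measured by the share made of its change in Wiberg bond order from end to end of the path. The step has a barrier of 6.3 kcal/mol and a reaction energy of -37.2 kcal/mol. The saddle point has C1-N3 at 1.80 Å (bond order 0.58) and N2-C6 at 1.83 Å (bond order 0.58). On the mean the two breaking bonds have come 37% of their way at the saddle point; the 376 steps of its class computed alike show a median of 39%, eight of ten between 36% and 42%: this step lies at the lower edge of that span, within a point of its end. Up to a reaction energy of -35.3 kcal/mol, their median, these steps make up the more downhill half, with saddle points at a median of 38%; the other half at 39%: within a point of each other: in this class the two halves do not part; this step is of the more downhill half. Over 167 classes computed alike the classes' saddle points lie at a median of 26% in the most downhill third of the classes, by their median reaction energies (-107.9 kcal/mol to -35.0 kcal/mol), of 39% in the middle third and of 51% in the third at the uphill end (-7.8 kcal/mol to +38.4 kcal/mol); this step's class, at -35.3 kcal/mol, stands in the first third; for related steps textbooks know this direction, the more downhill the earlier the saddle point, as the Hammond postulate. On a next step of this step's class allow for 3 points to either side of the class's median: eight of ten or more of its steps lie within that.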